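On seeing `C[CH:3]([C:9](=O)O)/[CH:4]=[N:5]/O>>C/[CH:3]=[CH:4]\[N:5](O)[C:9](=O)O`, the forecaster thought of a migration: the carboxyl carbon C9 would pass from C3 to N5 across the double bond.

In the drawn reactant C3 carries the methyl group, the carboxyl group and C4, and C4 is double-bonded to N5, which carries the hydroxyl group. In the drawn product N5 carries both the hydroxyl group and the carboxyl group, and C3 and C4 are joined by a double bond. So C3-C9 breaks and C9-N5 forms, C4-N5 drops to a single bond and C3-C4 rises to a double bond. The reacting atoms C3, C4, N5 and C9 form a ring of four atoms at the transition state.

How high would the climb be? The forecaster thought the lone pair on N5 could reach C9, and it reasoned that the carbonyl group on C9 could accept that pair. Against that, it expected the four-membered cyclic arrangement to be costly. It reasoned that C3 had no heteroatom to support the departing bond, and it judged the lone pair on N5 a weak nucleophile. The forecaster concluded that these costs would outweigh that help, and it expected a high barrier.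

How long would the two partial bonds be? The forecaster reasoned that the four-centre constraint would keep both long and of similar length. It reasoned that breaking should run ahead of forming at a migrating carbonyl carbon, and it expected C9-N5 to come out slightly shorter than C3-C9.

Where would the saddle point lie on the path? The forecaster pictured both bonds partway changed and the double bond partly relocated, and it expected a central transition state.

What, then, does the calculation give for the height of the path? What follows is electronic energy at ωB97M-V/def2-TZVP on geometries from B3LYP-D3(BJ)/def2-SVP in the gas phase wherever nothing else is named, with each barrier counted from the minimum at the reactant end of the path. The path has a single stage, and the saddle point carries a single imaginary frequency of 542i cm-1. The step as a whole comes with a reaction energy of 8.6 kcal/mol in electronic energy between the minima at the two ends of the path at ωB97M-V/def2-TZVP//B3LYP-D3(BJ)/def2-SVP in the gas phase. For the climb itself, the barrier in electronic energy above the minimum at the reactant end of the path in the gas phase, always with the saddle point and the minima on both sides as optimised at B3LYP-D3(BJ)/def2-SVP, comes to 67.5 kcal/mol at B3LYP-D3(BJ)/def2-SVP, 68.3 kcal/mol at M06-2X/def2-TZVP and 68.9 kcal/mol at ωB97M-V/def2-TZVP. The blind forecast of 45.0 kcal/mol for the barrier in electronic energy above the minimum at the reactant end of the path at ωB97M-V/def2-TZVP//B3LYP-D3(BJ)/def2-SVP in the gas phase was 23.9 kcal/mol too low.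

How long are the two changing bonds at the saddle point? The optimised reactant has C3-C9 measuring 1.55 Å at the reactant end of the path, and the saddle point has C3-C9 measuring 2.11 Å at the transition state. The forecast of 2.10 Å for C3-C9 was 0.01 Å too short, which counts as a hit. At the other end of the path stands C9-N5 measuring 1.39 Å at the product end of the path, and the saddle point shows C9-N5 measuring 1.61 Å at the transition state. The forecast of 1.95 Å for C9-N5 was 0.34 Å too long. Turning to the motion across the saddle point, of the stretching of the two forming and breaking bonds in the imaginary mode, C3-C9 makes up 76%, while of the stretching of the two forming and breaking bonds in the imaginary mode, C9-N5 makes up 24%.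

How do the charges on the ring atoms compare between the reactant and the saddle point? Bond orders are Wiberg bond orders in the IAO basis and charges are IAO charges, at B3LYP-D3(BJ)/def2-SVP. For N5 the calculation has -0.10 e on N5 at the reactant end of the path, then 0.05 e on N5 at the transition state. For C3 it has -0.17 e on C3 at the reactant end of the path, then -0.28 e on C3 at the transition state. C9 shows 0.52 e on C9 at the reactant end of the path, then 0.51 e on C9 at the transition state.

How far along the path does the saddle point stand? The structure there has a bond order of 0.69 for C9-N5 and a bond order of 0.40 for C3-C9. The other two changing bonds show a bond order of 1.23 for C3-C4 and a bond order of 1.57 for C4-N5. Counted as progress, C9-N5 has covered 63% of the way to its product bond order, and C3-C9 has covered 58% of the way to its product bond order. On average the two forming and breaking bonds stand at 60% of their change in bond order. The blind forecast that the transition state would be central does not hold: the saddle point is late.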